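Look at the drawing first: `O=C(Nc1ccccc1)Nc1ccc(Cn2cc3c(nc[nH:5][c:9]3=[O:6])n2)cc1.[OH2:1]>>O=C(Nc1ccccc1)Nc1ccc(Cn2cc3c(nc[n:5][c:9]3[OH:6])n2)cc1.[OH2:1]`. On the left, the ring carbon C9 bears the carbonyl oxygen O6 and sits next to the ring nitrogen N5, which bears H5. The water oxygen O1 holds H1. On the right, the former H1 sits on O6, the former H5 sits on O1, and N5 carries no hydrogen. Reading the drawing, O6-H1 and H5-O1 form, while N5-H5 and H1-O1 break. C9-O6 drops to a single bond, and C9-N5 gains double-bond character. The urea at the far end of the molecule is drawn the same on both sides.

The drawing shows a proton shift from a nitrogen to the oxygen of the carbonyl group beside it, with water carrying the proton.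

The forecaster had the drawings, the changing bonds, the method and what was asked, but no number. The forecaster reasoned that the urea tail should act only as a spectator. It pictured the water bridging N5 and O6 in one cyclic transition state. The forecaster reasoned that this relay would spare the step the tight geometry of an unassisted shift. It expected somewhat bent angles around the cyclic arrangement. The forecaster judged that the reaction should be only mildly uphill. It concluded from these points what barrier the electronic energy should show. For the geometry, the forecaster reasoned that the carbonyl oxygen would be the basic site and that the hydrogen on N5 would be fairly acidic. It expected the two transfers to be closely balanced. It also expected H1 to sit near the midpoint between O1 and O6, slightly closer to the water oxygen.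

OrbMol v2 (a neural network potential) yielded energies and geometries. The potential was fitted to ωB97M-V/def2-TZVPD. A small network trained on related steps at the potential's target DFT level corrected the electronic energies. Throughout, counting starts at the partners' complex, with gas-phase electronic energy.

For this shift the computation shows a barrier of 19.1 kcal/mol. The blind forecast of 15.0 kcal/mol for the barrier ended up 4.1 kcal/mol too low. The start is one located arrangement of the partners, in one conformer, which need not be the lowest.

Now for the bonds themselves. The bond orders are Wiberg values, by GFN2-xTB. Around C9 the computed structure shows a C9-N5 bond order of 1.30 at the saddle and a C9-O6 bond order of 1.36. For the bonds to H5, the picture shows an N5-H5 bond order of 0.42 and an H5-O1 bond order of 0.46. For the bonds to H1, it shows an O6-H1 bond order of 0.43 and an H1-O1 bond order of 0.41.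

Lengths are what a chemist can picture most easily, so take H5 next. Its bond to N5 shows N5-H5 measuring 1.02 Å at the start of the path and an N5-H5 distance of 1.28 Å in the transition state. Its bond to O1 shows H5-O1 of length 1.22 Å in the transition state and an H5-O1 distance of 0.98 Å at the end of the path.

Now H1, on the carbonyl side. The oxygen O6 holds it with O6-H1 of length 0.99 Å at the end of the path, and next to that stands an O6-H1 distance of 1.20 Å at the transition state. The forecast of 1.24 Å for O6-H1 was 0.04 Å too long. O6-H1 in the transition structure, 1.20 Å, and H5-O1, 1.22 Å, are about the same.

Over on the water, O1 holds H1 with H1-O1 measuring 0.98 Å at the path's reactant end, and beside that the computation finds H1-O1 of length 1.24 Å at the saddle. The forecast of 1.18 Å for H1-O1 lay 0.06 Å too short. Zero-point energy is left out of the electronic energies, and a hydrogen moves in this step.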